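`O=[C:6]=[CH:2]Br.CC(C)[C:1](C)=[C:8]=O>>CC(C)[C@:1]1(C)[C:6](=O)[C@@H:2](Br)[C:8]1=O`

`CO[CH:2]=[C:6]=O.CC(C)[C:1](C)=[C:8]=O>>CO[C@H:2]1[C:6](=O)[C@:1](C)(C(C)C)[C:8]1=O`

The two reactions shown share their class: either one, taken from left to right as drawn, is a [2+2] cycloaddition of two ketenes to a cyclobutane-1,3-dione.

The single change between the two reactions is one group: a bromine atom in the bromo member, a methoxy group in the methoxy member. On the left-hand side of each member stand two separate ketenes. One of them carries the changed group, and in it C2 is doubly bonded to C6, which bears an oxygen. The other ketene is the same in both members: C1 bears a methyl and an isopropyl group and is doubly bonded to C8, which bears the second oxygen. On the right-hand side of each member stands one molecule, built on a four-membered ring of carbon atoms with two carbonyl groups. Around this ring the atoms stand in the sequence C1, C6, C2, C8. In both members C2-C8 and C6-C1 are new bonds, absent from the left-hand side. C2-C6 drops to a single bond, and C1-C8 drops to a single bond. The changed group sits directly on C2, an atom whose bonds change, on both sides of the reaction: the bromine atom by its own bond, the methoxy group through its oxygen. On the right-hand side C2 is a ring atom between C6 and C8.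

Lower means more negative or less positive, and a lower member is named only where the two differ by more than 1.0 kcal/mol; the level B3LYP-D3(BJ)/def2-SVP and the gas phase are common to the four reaction energies; the structures of reactants and products were optimised once, at B3LYP-D3(BJ)/def2-SVP, and their harmonic frequencies come from that level too; both reaction energies are defined alike: the difference between the separate, relaxed molecules of the two sides, with the left-hand side subtracted; free energy is meant at 298.15 K, with each molecule as an ideal gas at 1 atm; where two molecules become one, the free motion of two is traded for vibration in one, and the entropy so lost puts the reaction energy in free energy above the electronic one.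

In electronic energy the bromo member shows a reaction energy of -34.3 kcal/mol, the methoxy member one of -36.5 kcal/mol, so that the methoxy member lies 2.2 kcal/mol lower.

The bromo member's reaction energy in free energy amounts to -17.5 kcal/mol, the methoxy member's to -19.3 kcal/mol: a difference of 1.8 kcal/mol, and the methoxy member lies lower.

Subtracting the bromo member's reaction energy from the methoxy member's gives the energy of a formal exchange: the methoxy member's reaction forwards, the bromo member's backwards.

As the kind of energy changes, the bromo member's reaction energy shifts by +16.8 kcal/mol, the methoxy member's by +17.2 kcal/mol; the difference between the two changes by 0.4 kcal/mol, from -2.2 kcal/mol to -1.8 kcal/mol.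

For 31 counted pairs from 32 reactions of the class, this change of the kind of energy shifts a reaction energy by 16.9 kcal/mol and the difference within a pair by 0.5 kcal/mol, median sizes; in eight pairs out of ten the difference changes by at most 0.8 kcal/mol; of 25 pairs with a lower member in electronic energy, that member is still the lower in free energy in 24, the other one in none, and the call is too close in 1; the pairs counted for the class include this pair.

In the case of one more pair from this class, take the difference as it stands in electronic energy and use that value in free energy: eight pairs out of ten stay within 0.8 kcal/mol; the ranking is kept in 24 of 25 ranked pairs; a difference changes by 0.5 kcal/mol in the median, a reaction energy on its own shifts by 16.9 kcal/mol: at least twice as much; whether the harmonic treatment is right in itself, these counts do not say.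

Held against that rule, this pair's difference changes by 0.4 kcal/mol, within the rule's 0.8 kcal/mol; in electronic energy as in free energy, the lower reaction energy belongs to the methoxy member.

How often such an estimate holds was counted on some computed cases of the class; for further cases it may hold less often.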